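`C/[N:6]=[C:9](\C)[O:7][c:3]1ccccc1-c1ccoc1`

C3-N6 has to be made and C3-O7 has to be broken in `C/[N:6]=[C:9](\C)[O:7][c:3]1ccccc1-c1ccoc1>>C[N:6]([C:9](C)=[O:7])[c:3]1ccccc1-c1ccoc1`. The step drawn here, read from left to right, is a Chapman rearrangement.

What is the starting molecule? It is the aryl imidate `C/[N:6]=[C:9](\C)[O:7][c:3]1ccccc1-c1ccoc1`. Its reacting core is a chain of four atoms: the aromatic carbon C3 is bonded to O7, O7 is bonded to C9, and C9 is joined to N6 by a double bond. C9 also carries a methyl group, and N6 carries a methyl group as its one other substituent.

What surrounds C3? C3 belongs to a six-membered benzene ring. One of its two ring neighbours bears a five-membered furan ring, attached through a furan carbon that has no bond to the furan oxygen. The other ring neighbour bears hydrogen. The bonds of the furan ring and the bond that joins the two rings stand unchanged on both sides of the arrow.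

Which changes take place at the reacting atoms? C3-O7 breaks and C3-N6 forms, so C3 exchanges its oxygen substituent for a nitrogen one. O7-C9 rises to a double bond, and C9-N6 drops to a single bond. Nothing is added or lost: the two sides of the arrow are isomers.

What is new in the product? `C[C:9](=[O:7])[N:6](C)[c:3]1ccccc1-c1ccoc1` is a tertiary amide. N6 now bears three carbons, namely C3, C9 and the methyl carbon, and C9 is now a carbonyl carbon.

Barriers from the reactant at its lowest located minimum, in electronic energy, in the gas phase, on geometries optimised at B3LYP-D3(BJ)/def2-SVP. 43.3 kcal/mol at M06-2X/def2-TZVP, 40.5 kcal/mol at ωB97M-V/def2-TZVP: this step's barrier moves by -2.8 kcal/mol between the two. Its class, 102 steps computed alike, has a median of -3.0 kcal/mol for that change, with eight of ten from -3.7 kcal/mol to -2.7 kcal/mol: this step lies inside that span. The barrier at M06-2X/def2-TZVP with the class's median added came within 0.7 kcal/mol of the barrier at ωB97M-V/def2-TZVP in eight of ten or more of these steps: allow for as much on a next step of the class. On this step itself 43.3 kcal/mol with the median added gives 40.3 kcal/mol, 0.2 kcal/mol from the 40.5 kcal/mol at ωB97M-V/def2-TZVP: within that allowance.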